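`Br[c:5]1[cH:3][cH:9]o[cH:6]1.CC/[CH:4]=[CH:8]/C=O`

Look with me at C9-C8 and C6-C4, the two bonds you have to make in this reaction: `Br[c:5]1[cH:3][cH:9]o[cH:6]1.CC/[CH:4]=[CH:8]/C=O>>CC[C@H:4]1[C@@H:6]2O[C@@H:9]([CH:3]=[C:5]2Br)[C@@H:8]1C=O`. The step drawn here, read from left to right, is a Diels-Alder reaction.

What are the two molecules? One is a furan with a bromine on it, a five-membered ring of four carbons and one oxygen. Start at the oxygen and walk round: C6 carries a hydrogen, C5 carries the bromine, C3 and C9 each carry a hydrogen, and C9 closes the ring back to the oxygen. So C6 and C9 are the two carbons bonded to oxygen, and these are the furan atoms that take on new partners. The other molecule is an aldehyde with a carbon-carbon double bond, C8-C4, in its chain. C4 carries an ethyl group and a hydrogen, C8 carries the aldehyde group and a hydrogen, and the two groups stand trans across that double bond as drawn.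

Now, what changes? C9-C8 forms and C6-C4 forms, in the same step, and no bond breaks. C8-C4 drops to a single bond. Write the furan with its two double bonds, C9-C3 and C5-C6: each of these drops to a single bond, while C3-C5, drawn single in the furan, rises to a double bond. And how do the partners meet? At the saddle point the reacting atoms form a ring of six atoms, and the transition state is exo, with the aldehyde's carbonyl group s-cis to the C8-C4 double bond. What is new in the product? A six-membered carbon ring now runs through C9, C3, C5, C6, C4 and C8, with the old furan oxygen bridging C6 and C9. C5 still bears the bromine, on the double bond, C4 bears the ethyl group and C8 the aldehyde group.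

Barriers from the separated molecules, in electronic energy, in the gas phase, on geometries optimised at B3LYP-D3(BJ)/def2-SVP. At M06-2X/def2-TZVP this step's barrier is 20.8 kcal/mol, at ωB97M-V/def2-TZVP 20.6 kcal/mol: a move by -0.2 kcal/mol. In its class, 3,831 steps computed alike, the same change comes to +0.7 kcal/mol in the median and to between -0.2 kcal/mol and +1.2 kcal/mol in eight of ten: this step lies at the lower edge of that span. A next step of this class computed alike: its barrier at M06-2X/def2-TZVP plus the class's median, give or take 0.9 kcal/mol, is what to expect at ωB97M-V/def2-TZVP: it held in eight of ten or more of these steps. Held against this step: the sum, 21.5 kcal/mol, lies 0.9 kcal/mol from the barrier at ωB97M-V/def2-TZVP, 20.6 kcal/mol: inside the allowance.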